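`COC(=O)O[CH:7]=[CH2:4].C1CC1[C:6](=[O:9])[O:8][OH:2]>>COC(=O)O[C@@H:7]1[CH2:4][O:2]1.C1CC1[C:6]([OH:9])=[O:8]`

`FC(F)(F)C(F)(F)[CH:7]=[CH2:4].C1CC1[C:6](=[O:9])[O:8][OH:2]>>FC(F)(F)C(F)(F)[C@@H:7]1[CH2:4][O:2]1.C1CC1[C:6]([OH:9])=[O:8]`

Taken from left to right as drawn, each of the two reactions is an epoxidation of an alkene by a peracid (the Prilezhaev reaction).

A single group separates the two reactions: the methoxycarbonyloxy member carries a methoxycarbonyloxy group on C7, and the pentafluoroethyl member carries a pentafluoroethyl group at that position. The left-hand side of each reaction holds two molecules. One is the alkene, with C7 doubly bonded to the methylene carbon C4. The other is the peracid, a cyclopropane ring bearing C6; C6 is doubly bonded to O9 and singly bonded to O8, O8 is bonded to O2, and O2 is bonded to H2. The right-hand side of each reaction also holds two molecules: an epoxide, whose three-membered ring consists of C4, C7 and O2, and a carboxylic acid, with the former H2 on O9. Three bonds stand on the right-hand side that are absent on the left: C4-O2 and C7-O2, which close the ring, and H2-O9. Two bonds are gone: O2-H2 and O2-O8. C4-C7 drops to a single bond, C6-O9 drops to a single bond, and O8-C6 rises to a double bond.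

The methoxycarbonyloxy group is bound to C7 through an oxygen atom, the pentafluoroethyl group through a carbon atom bearing two fluorine atoms. On both sides of each reaction the group stands directly on C7, an atom whose bonds change: an alkene carbon on the left, a ring carbon of the epoxide on the right. C4 is a neighbour of C7 on both sides, and O2 becomes a neighbour of C7 on the right.

The structures of reactants and products were optimised once, at B3LYP-D3(BJ)/def2-SVP, and both levels use them; for both members the reaction energy is taken between the separate, relaxed molecules of the two sides, right-hand side less left-hand side; which member has the lower, that is the more negative, reaction energy is said only for differences above 1.0 kcal/mol; the reaction energies compared are electronic ones, for the gas phase. For the reaction energy at B3LYP-D3(BJ)/def2-SVP the calculation returns -48.1 kcal/mol for the methoxycarbonyloxy member and -46.3 kcal/mol for the pentafluoroethyl member: a difference of 1.8 kcal/mol, and the methoxycarbonyloxy member lies lower. The methoxycarbonyloxy member has a reaction energy of -50.5 kcal/mol at ωB97M-V/def2-TZVP, the pentafluoroethyl member one of -47.4 kcal/mol, so that the methoxycarbonyloxy member lies 3.1 kcal/mol lower. Run the pentafluoroethyl member's reaction forwards and the methoxycarbonyloxy member's backwards, on paper: the energy of that exchange is the pentafluoroethyl member's reaction energy less the methoxycarbonyloxy member's. The step from B3LYP-D3(BJ)/def2-SVP to ωB97M-V/def2-TZVP changes the reaction energy of the methoxycarbonyloxy member by -2.4 kcal/mol and that of the pentafluoroethyl member by -1.1 kcal/mol; with its sign, the difference is +1.8 kcal/mol before and +3.1 kcal/mol after the change, 1.3 kcal/mol apart. From 492 reactions of this class 756 pairs were formed and counted: 0.2 kcal/mol is the median size of a difference's change, 1.8 kcal/mol that of a reaction energy's shift; in eight pairs out of ten the change is 0.5 kcal/mol or less; a lower member can be named at B3LYP-D3(BJ)/def2-SVP in 418 pairs: at ωB97M-V/def2-TZVP the same member is lower in 390, the other in none, and the call is too close in 28; this pair is one of the pairs counted for the class. For a pair of the class that was not counted, the difference at ωB97M-V/def2-TZVP can be put equal to the one at B3LYP-D3(BJ)/def2-SVP, a rule that is off by 0.5 kcal/mol or less eight times out of ten; the ranking is kept in 390 of 418 ranked pairs; for a single reaction energy the median shift is 1.8 kcal/mol: at least twice a difference's 0.2 kcal/mol; the accuracy of either level is not what these counts test. The rule, applied to this pair, misses by 1.3 kcal/mol, outside the 0.5 kcal/mol allowed; at B3LYP-D3(BJ)/def2-SVP as at ωB97M-V/def2-TZVP, the lower reaction energy belongs to the methoxycarbonyloxy member.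

How often such an estimate holds was counted on some computed cases of the class; for further cases it may hold less often.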